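`C[Se@@:3](=[O:7])[CH2:2][CH2:8]c1ccc(Br)cc1`

Which bonds have to be made and broken among H8, O7, C8, C2 and Se3 in `C[Se@@:3](=[O:7])[CH2:2][CH2:8]c1ccc(Br)cc1>>C[Se:3][OH:7].Brc1ccc([CH:8]=[CH2:2])cc1`? As drawn, from left to right, this step is a selenoxide syn elimination. Count the changes with me. One bond forms, H8-O7. Two bonds break, H8-C8 and C2-Se3. And C8-C2 rises to a double bond, while Se3-O7 drops to a single bond.

What is the reactant? It is one molecule, and you should start reading it at selenium. As drawn, Se3 carries three groups: a methyl group, the oxygen O7 and the methylene carbon C2. The drawing also specifies the configuration at Se3, and that stereocentre is lost in the product, where Se3 carries only two groups. From C2 the chain continues to C8, a second methylene carbon. C8 bears H8, one further hydrogen and a benzene ring. What is on that ring? It has six carbons, with a bromine atom para to the chain, and none of its bonds stands among the changes. C2 keeps its two hydrogens, and the methyl group on Se3 keeps its place as well.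

Which atoms do the work, then? There are five: H8, C8, C2, Se3 and O7. Notice where the hydrogen comes from: H8 starts on C8, the carbon one removed from Se3, and the atom that receives it is the oxygen on Se3.

What comes out? Two molecules come from one. In methaneselenenic acid, O7 now bears the former H8, and Se3 bears the methyl group and O7. In para-bromostyrene, the new double bond joins C8, which bears the ring and one hydrogen, to the terminal carbon C2.

In this class one molecule passes through the saddle point; level, geometries and harmonic frequencies: B3LYP-D3(BJ)/def2-SVP; an ideal gas, 298.15 K, 1 atm; barriers count from the reactant at its lowest located minimum. The Gibbs free energy of activation is the electronic barrier plus the changes in zero-point energy and thermal enthalpy, plus the entropy term, which is minus the temperature times the change in entropy. In electronic energy 18.4 kcal/mol, in free energy 14.4 kcal/mol: this reaction's correction comes to -4.0 kcal/mol. By itself the entropy term is -0.2 kcal/mol: on one molecule's way to the saddle point, translation and nearly all rotation stay as they were. Four in five of 69 counted reactions of the class show a correction from -4.3 kcal/mol to -3.0 kcal/mol, median -3.6 kcal/mol; here it lies inside that range. Among these reactions a correction of -3.6 kcal/mol brought the electronic barrier to the one in free energy, within a margin of 0.7 kcal/mol, in at least four cases in five. What the median correction gives here, 14.8 kcal/mol, misses the computed 14.4 kcal/mol by 0.4 kcal/mol: inside the margin.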